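The bonds to be made and broken carry their atom labels in `Brc1ccc([S@+:9]([CH2-:7])[CH2:3][CH3:2])cc1>>Brc1ccc([S:9][CH3:7])cc1.[CH2:3]=[CH2:2]`. As drawn, from left to right, this step is an alpha',beta elimination of a free sulfonium ylide over five centres, the ylide carbon taking the beta hydrogen, giving an alkene and a sulfide. H2-C7 is the new bond, and it forms between a hydrogen and the ylide carbon. H2-C2 breaks at the methyl end of the ethyl group, and C3-S9 breaks where that ethyl group is tied to sulfur. The reactant `[CH2-:7][S@+:9]([CH2:3][CH3:2])c1ccc(Br)cc1` is one neutral molecule with two formal charges: S9 is drawn with a plus charge and C7, bonded directly to it, with a minus charge. S9 carries three carbon substituents: C7, a methylene carbon with two hydrogens; C3, the methylene carbon of the ethyl group; and a benzene ring with a bromine para to sulfur. C2 is the methyl carbon bonded to C3, and it holds H2 and two further hydrogens. C7 and C2 are linked through S9 and C3. In the products, C2-C3 rises to a double bond in ethylene, `[CH2:3]=[CH2:2]`, and the sulfide `[CH3:7][S:9]c1ccc(Br)cc1` has a neutral S9 with two carbon substituents, with C7 now a methyl group holding the former H2. In the steps of this class one molecule passes through the saddle point; either barrier is a height above the reactant at its lowest located minimum; energies, harmonic frequencies and geometries are from B3LYP-D3(BJ)/def2-SVP, gas phase. To the electronic barrier is added the change in zero-point energy, the energy that a molecule's vibrations keep even at absolute zero. The electronic barrier of this step, 12.0 kcal/mol, becomes 9.7 kcal/mol with zero-point energy: the correction amounts to -2.3 kcal/mol. Over 62 counted steps of the class: a median correction of -2.2 kcal/mol, -2.4 kcal/mol to -1.9 kcal/mol for four in five; this step's correction lies inside that range. Taking 2.2 kcal/mol off the electronic barrier of each of these steps gave the one with zero-point energy to within 0.3 kcal/mol in at least four cases in five: the margin to keep. What the median correction gives here, 9.8 kcal/mol, misses the computed 9.7 kcal/mol by 0.1 kcal/mol: inside the margin. B3LYP-D3(BJ)/def2-SVP puts this step's electronic barrier too low: on the same geometries ωB97M-V/def2-TZVP gives 20.5 kcal/mol.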